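On first seeing the two structures, the forecaster thought of a cycloaddition in which both new bonds would close in a single event. Let us put the molecules on the board before we go through that reasoning: partner A is `[O-:7][N+:3]#[C:8]C(F)(F)F`, which bears N3, O7 and C8, and partner B is `O=C1C=CC(=O)[C:4](Br)=[CH:9]1`, which bears C4 and C9. Drawn with labels, the reaction is `FC(F)(F)[C:8]#[N+:3][O-:7].O=C1C=CC(=O)[CH:9]=[C:4]1Br>>O=C1C=CC(=O)[C@H:9]2[O:7][N:3]=[C:8](C(F)(F)F)[C@@:4]12Br`. In the drawing, C8-C4 forms and O7-C9 forms, and the reacting atoms make a ring of five at the transition state. C4 carries the bromine, C9 carries a hydrogen, and C8 carries the trifluoromethyl group.

Now the reasoning. The forecaster judged both partners to be electron-poor, and it thought this mismatch would raise the barrier somewhat. The forecaster assumed that the oxide partner would bend into shape cheaply, and it reasoned that the ring double bond between the two carbonyl groups should also reach its new shape at small cost. A barrier that is easy to cross was therefore expected. The forecaster mistook the carbon end of the oxide for the more nucleophilic terminus, which in a nitrile oxide is the oxygen, and it expected the carbon end to attack the more electrophilic ring carbon. The carbon-carbon contact should then be the shorter of the two at the saddle point, and the carbon-oxygen contact was expected to be the longer one. The forecaster argued that the bromine would keep this difference from growing. The forecaster reasoned that a strongly exothermic step with an easy barrier should have its saddle point early on the path, with both new bonds expected to stand long against their product values.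

We turn to the optimised saddle point, and we begin with geometry. For the carbon-carbon contact the calculation finds a C8-C4 distance of 2.16 Å at the transition state. The forecast of 2.22 Å for C8-C4 is 0.06 Å longer than the calculated value and counts as a hit. Next to it on the board goes the contact from oxygen, where the structure has an O7-C9 distance of 2.26 Å. On this second length, the forecast of 2.40 Å for O7-C9 is 0.14 Å longer than the calculated value and counts as a hit.

Before we write any energy, we fix the convention: energies are given in electronic energy at PBE0-D3(BJ)/def2-TZVP//B3LYP-D3(BJ)/def2-SVP in the gas phase, unless something else is named, and a barrier is counted from the separated molecules. What does the climb cost? The computed answer is a 13.2 kcal/mol barrier in electronic energy above the separated molecules at PBE0-D3(BJ)/def2-TZVP//B3LYP-D3(BJ)/def2-SVP in the gas phase. As for that height, the blind forecast of 11.0 kcal/mol for the barrier in electronic energy above the separated molecules at PBE0-D3(BJ)/def2-TZVP//B3LYP-D3(BJ)/def2-SVP in the gas phase lies 2.2 kcal/mol under the calculated value.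

What remains is where the saddle point sits along the path. A word on definitions: by bond order is meant the Wiberg bond order in the IAO basis, by charge the IAO charge, at B3LYP-D3(BJ)/def2-SVP. Counted this way, C8-C4 has covered 33% of the way to its product bond order at the transition state, and O7-C9 has covered 26% of the way to its product bond order. We also note that on average the two forming bonds stand at 30% of their change in bond order. Regarding the position, the blind forecast that the transition state would be early holds: the saddle point is early.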